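`N#CC[N:6]=[N+:1]=[N-:7].CCO[C:3](C)=[CH2:2]`

Two bonds to make, N6-C3 and N7-C2, and none to break outright, in this reaction: `N#CC[N:6]=[N+:1]=[N-:7].CCO[C:3](C)=[CH2:2]>>CCO[C@@:3]1(C)[N:6](CC#N)[N:1]=[N:7][CH2:2]1`. The step drawn here, read from left to right, is a 1,3-dipolar cycloaddition of an azide to an alkene.

On the left stands an azide: a chain of three nitrogens, N6, N1 and N7, with the plus charge on the central N1 and the minus charge on the terminal N7. N6 carries a cyanomethyl group, a methylene joined to the cyano group. The other molecule is an enol ether: C3 and C2 are doubly bonded, C2 is a methylene end, and C3 bears a methyl group and an ethoxy group, whose oxygen is bonded to C3. On the right there is one uncharged molecule, a five-membered ring of C3, N6, N1, N7 and C2. The new bond N6-C3 joins the azide nitrogen that carries the cyanomethyl group to the alkene carbon that carries methyl and ethoxy. The new bond N7-C2 joins the terminal nitrogen to the methylene end. N6-N1 drops to a single bond, and C3-C2 drops to a single bond. C3 has four different neighbours in the product, which is drawn as one stereoisomer.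

The energies are electronic, in the gas phase; by reaction energy is meant the difference between the separate, relaxed molecules of the two sides; the geometries come from B3LYP-D3(BJ)/def2-SVP and stay the same at both levels. From B3LYP-D3(BJ)/def2-SVP to B3LYP-D3(BJ)/def2-TZVP this step's reaction energy goes from -30.7 kcal/mol to -22.8 kcal/mol: a shift of +7.9 kcal/mol. Among the 636 steps counted for this class, shifts run from +6.1 kcal/mol to +8.1 kcal/mol in eight cases of ten, with a median of +6.8 kcal/mol; this step, one of those counted, lies inside that span. On a further step of the class, add 6.8 kcal/mol to its reaction energy at B3LYP-D3(BJ)/def2-SVP to estimate the one at B3LYP-D3(BJ)/def2-TZVP, allowing 1.3 kcal/mol, as far as that span reaches from the median; the margin is on the shift between the two levels alone, not on how accurate either level is. For this step the rule yields -30.7 kcal/mol plus 6.8 kcal/mol, that is -23.9 kcal/mol, where B3LYP-D3(BJ)/def2-TZVP gives -22.8 kcal/mol, a gap of 1.1 kcal/mol, inside the margin. With the geometries unchanged, a better level, ωB97M-V/def2-TZVP, gives this step a reaction energy of -33.1 kcal/mol.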